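`Brc1ccc(/[CH:9]=[CH:2]/[CH2:8][B:6]2OCCO2)cc1>>Brc1ccc([C@H:9]([CH:2]=[CH2:8])[B:6]2OCCO2)cc1`

`CCC(=O)/[CH:9]=[CH:2]/[CH2:8][B:6]1OCCO1>>CCC(=O)[C@@H:9]([CH:2]=[CH2:8])[B:6]1OCCO1`

Each of the two reactions drawn here, read from left to right, is a 1,3-borotropic shift of an allylboron compound.

Both reactions share one frame: a chain of three carbon atoms, C8, C2 and C9, in which C8 is a methylene carbon bonded to the boron atom B6, and C2 and C9 are joined by the drawn double bond. The ring that holds the boron atom has five members, namely boron, two oxygen atoms and two carbon atoms, and it is drawn alike in reactant and product. In both reactions B6-C9 forms and B6-C8 breaks. The boron atom thus passes from one end of the three-carbon chain to the other. As drawn, C2-C9 drops to a single bond and C8-C2 rises to a double bond.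

The one group that is changed stands on C9, the atom that receives the new bond to boron. In the 4-bromophenyl member it is a benzene ring with a bromine atom para to C9. In the propanoyl member it is a carbonyl group bearing an ethyl group, with the carbonyl carbon bonded directly to C9. Each product has a terminal vinyl group made of C2 and C8. In each product C9 carries that vinyl group, one hydrogen, the boron atom and the changed group, and it is drawn with a defined configuration.

Gaps of 1.0 kcal/mol or less are left uncalled; the barriers are given at B3LYP-D3(BJ)/def2-SVP, in the gas phase, all of them; each structure is optimised at B3LYP-D3(BJ)/def2-SVP, and the harmonic frequencies are computed on it at the same level; both members' barriers are counted from the reactant at its lowest located minimum; a zero-point-corrected energy holds the electronic energy and the zero-point energy of the harmonic vibrations.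

In electronic energy one finds a barrier of 42.0 kcal/mol for the 4-bromophenyl member and of 39.1 kcal/mol for the propanoyl member; between the two lies a gap of 2.9 kcal/mol, the propanoyl member being the lower.

In the zero-point-corrected energy the barrier is 41.0 kcal/mol for the 4-bromophenyl member and 38.6 kcal/mol for the propanoyl member: the two lie 2.4 kcal/mol apart, and the propanoyl member has the lower barrier.

From electronic energy to the zero-point-corrected energy the 4-bromophenyl member's barrier moves by -1.0 kcal/mol and the propanoyl member's by -0.5 kcal/mol; taken as the propanoyl member's barrier less the 4-bromophenyl member's, the gap is -2.9 kcal/mol in electronic energy and -2.4 kcal/mol in the zero-point-corrected energy, a move of 0.5 kcal/mol.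

Over 90 counted pairs, made of 91 reactions of this class, the same change of the kind of energy moves a barrier by 0.7 kcal/mol in the median and a pair's gap by 0.2 kcal/mol, sizes without sign; eight of ten gaps move by 0.4 kcal/mol or less; 56 of the pairs have a gap that is called in electronic energy: in the zero-point-corrected energy the order is kept in 54 of these, turned round in none and too close to call in 2; this pair is among those counted.

Should a further pair of this class come up, the estimate of the gap in the zero-point-corrected energy is the gap in electronic energy, to within 0.4 kcal/mol in eight cases of ten; the barriers themselves move at least twice as far: 0.7 kcal/mol in the median against 0.2 kcal/mol; the 0.4 kcal/mol comes from the spread of the gaps' moves and says nothing of the error of the harmonic treatment.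

This pair's gap moves by 0.5 kcal/mol, beyond the allowance of 0.4 kcal/mol; the propanoyl member has the lower barrier in electronic energy and in the zero-point-corrected energy alike: the order holds.

How often such an estimate holds was counted on some computed cases of the class; for further cases it may hold less often.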